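The bonds to be broken and made in `C/C(C(F)F)=[C:6]1/[CH2:8][C:4](=O)[O:1]1>>CC(C(F)F)=[C:6]=[O:1].O=[C:4]=[CH2:8]` are C8-C6, C4-O1, C8-C4 and O1-C6. The step drawn here, read from left to right, is a [2+2] cycloreversion of a 4-alkylidene beta-lactone to two ketenes.

The reactant is one molecule built on a four-membered ring of three carbons and one oxygen, and the four bonds just named are the four edges of that ring. Going round it, O1 is joined to C6 and to C4, C4 is joined to C8, and C8 is joined to C6. C4 is the carbonyl carbon of the lactone: it bears an exocyclic oxygen by a double bond and a single bond to the ring oxygen O1. C8 is a methylene carbon with two hydrogens, set between C4 and C6. C6 bears no hydrogen; it carries an exocyclic double bond to an alkene carbon outside the ring, and that alkene carbon holds a methyl group and a difluoromethyl group. Both fluorines stand on one carbon, which also bears one hydrogen.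

The ring is cut across two opposite edges: C8-C6 breaks and C4-O1 breaks. These two bonds share no atom, so two fragments of two ring atoms each are left, C6 with O1 and C4 with C8. O1-C6 rises to a double bond, and C8-C4 rises to a double bond. C6 now bears O1 by a double bond beside its double bond to the carbon with the methyl and difluoromethyl groups, in the ketene `CC(=C=O)C(F)F`. C4 now bears a double bond to C8 beside its carbonyl oxygen, in the unsubstituted ketene `C=C=O`.

Barriers from the reactant at its lowest located minimum, in electronic energy, in the gas phase, on geometries optimised at B3LYP-D3(BJ)/def2-SVP. From M06-2X/def2-TZVP to ωB97M-V/def2-TZVP this step's barrier goes from 46.0 kcal/mol to 45.8 kcal/mol: by -0.2 kcal/mol. For that change the class's median is +0.5 kcal/mol over 55 steps computed alike; eight of ten lie between +0.1 kcal/mol and +1.0 kcal/mol; this step lies under the lower end of that span. The class's median move, +0.5 kcal/mol, is small: what counts on a next step of this class computed alike is the allowance: the barrier at M06-2X/def2-TZVP with the median added came within 0.5 kcal/mol of the barrier at ωB97M-V/def2-TZVP in eight of ten or more of these steps. For this step the sum is 46.5 kcal/mol and the barrier at ωB97M-V/def2-TZVP 45.8 kcal/mol: 0.7 kcal/mol apart, outside the allowance; with nothing added the two barriers lie 0.2 kcal/mol apart; this step is one of the 55 steps counted.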